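When a three-atom unit closes onto an unsymmetrical alkene, how evenly are its two new carbon-carbon bonds made at the saddle point? The case at hand is `C/[N+:4]([CH2-:8])=[CH:3]\C#N.CO/[CH:6]=[CH:5]/C>>CO[C@@H:6]1[C@H:3](C#N)[N:4](C)[CH2:8][C@H:5]1C`, and partner A is `[CH2-:8]/[N+:4](C)=[CH:3]/C#N`, which bears C3, N4 and C8, and partner B is `C/[CH:5]=[CH:6]/OC`, which bears C5 and C6.

The drawn structures fix what has to happen. C3-C6 forms and C8-C5 forms, and the product `CO[C@H:6]1[C@H:5](C)[CH2:8][N:4](C)[C@H:3]1C#N` holds a five-membered ring with one nitrogen. The alkene bond C6-C5 drops to a single bond, as does the C3-N4 double bond. The four reacting carbons differ in what they bear. C3 carries the cyano group, whereas C8 is an unsubstituted methylene end drawn with the formal negative charge. On the other side, C6 carries the methoxy group and C5 a methyl group. The union therefore places the cyano-bearing carbon next to the methoxy-bearing carbon in the ring. Two questions are left open by the drawing: how do the two forming bonds compare at the transition state, and where between reactant and product does that point lie?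

The optimised saddle point has the exo shape, and in it C3-C6 at the transition state, 2.53 Å, is longer than C8-C5, 2.24 Å. Endo and exo go by the alkene's methyl group here, and not by its ether group. Lengths alone do not say how much bonding is present. For what comes next, the charges are IAO charges and the bond orders are of Wiberg's kind, in the IAO basis, at B3LYP-D3(BJ)/def2-SVP. On that footing the bond order of C3-C6 at the transition state, 0.24, is smaller than that of C8-C5, 0.34. The bonds already present at the outset are also of interest: the same structure shows a bond order of 1.51 for C6-C5 at the transition state and a bond order of 1.36 for C8-N4. As a combined index of the bond changes, the analysis returns a synchronicity of 0.84 at the transition state. Along the computed reaction coordinate the path has a single stage. As to its location, on average the two forming bonds stand at 30% of their change in bond order at the transition state, and this is an early transition state.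

What does it cost to reach this geometry? As a convention, barriers are counted from the complex of the two partners; unless something else is named they are given in electronic energy, in the gas phase, at ωB97M-V/def2-TZVP//B3LYP-D3(BJ)/def2-SVP. One way of looking at the climb separates the bending of each partner from what the two recover on meeting, and here the 10.5 kcal/mol of electronic energy to distort partner A, the 9.9 kcal/mol of electronic energy to distort partner B and the electronic interaction energy of -19.2 kcal/mol between them add up to the barrier of 1.2 kcal/mol in electronic energy above the separated molecules at B3LYP-D3(BJ)/def2-SVP in the gas phase. That decomposition refers to its own starting point. Counted from the complex, the calculation gives a barrier of 11.2 kcal/mol in electronic energy above the complex of the two partners at ωB97M-V/def2-TZVP//B3LYP-D3(BJ)/def2-SVP in the gas phase. Where does the step end? Closure of the ring comes with a reaction energy of -51.0 kcal/mol in electronic energy between the minima at the two ends of the path at ωB97M-V/def2-TZVP//B3LYP-D3(BJ)/def2-SVP in the gas phase.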